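In `[CH:8]#[N+:2][NH-:7].CC(C)/[CH:4]=[CH:6]/C>>CC(C)[C@@H:4]1[CH:8]=[N:2][NH:7][C@H:6]1C`, hydrogens alone sit on the reacting atoms of the three-atom partner, while the alkene partner carries an isopropyl group on C4 and a methyl group on C6. As drawn, from left to right, this step is a 1,3-dipolar cycloaddition of a nitrile imine to an alkene.

The nitrile imine is `[CH:8]#[N+:2][NH-:7]`, an open chain of three heavy atoms. C8 at one end carries one hydrogen and a triple bond to N2. N2 in the middle carries the positive charge and bears no hydrogen. N7 at the other end carries one hydrogen and the negative charge. So one end of the chain is a carbon and the other a nitrogen, and hydrogen is the only substituent on either.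

The alkene is `CC(C)/[CH:4]=[CH:6]/C`, with its double bond between C4 and C6 drawn trans. Each of these two carbons bears one hydrogen. The isopropyl group on C4 is a branched carbon with two methyl groups on it, so the two alkene carbons are different, and the drawing pairs them with the chain ends in one particular way.

Two bonds form: C8-C4 joins the carbon end of the chain to the isopropyl-bearing carbon, and N7-C6 joins the nitrogen end to the methyl-bearing carbon. C4-C6 drops to a single bond, and C8-N2 drops to a double bond. At the saddle point, C8, N2, N7, C6 and C4 form a ring of five atoms. The drawn charges on N2 and N7 are gone in the product, `CC(C)[C@@H:4]1[CH:8]=[N:2][NH:7][C@H:6]1C`, which holds a new five-membered ring with a double bond between C8 and N2, a hydrogen on N7, and defined stereocentres at C4 and C6.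

Gas phase, electronic energies, barriers from the separated molecules; the geometries come from B3LYP-D3(BJ)/def2-SVP. 13.8 kcal/mol at B3LYP/def2-SVP, 6.2 kcal/mol at B3LYP-D3(BJ)/def2-SVP: this step's barrier moves by -7.6 kcal/mol between the two. The 173 steps of its class computed alike show -6.6 kcal/mol in the median for that change, eight of ten between -7.9 kcal/mol and -5.7 kcal/mol: this step lies inside that span. For a next step of this class computed alike: add the class's median to the barrier at B3LYP/def2-SVP and allow for 1.3 kcal/mol: in eight of ten or more of these steps the sum lay that near the barrier at B3LYP-D3(BJ)/def2-SVP. On this step itself 13.8 kcal/mol with the median added gives 7.2 kcal/mol, 1.0 kcal/mol from the 6.2 kcal/mol at B3LYP-D3(BJ)/def2-SVP: within that allowance; taken as it is, the barrier at B3LYP/def2-SVP misses that at B3LYP-D3(BJ)/def2-SVP by 7.6 kcal/mol; this step is one of the 173 steps counted.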